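The forecaster could see the two drawn structures, the list of bonds that change, and the conditions of the calculation; no energy, no distance and no bond order of the path was available to it. The reactant is `C/[C:6](O)=[C:2](/N)[CH2:4][CH:5]=O`. In it C6 carries a methyl and a hydroxyl group and is doubly bonded to C2, which carries the amino group. C2 is also joined to the methylene carbon C4, and C4 holds the formyl carbon C5. The product is `C[C@:6](O)([CH:5]=O)[C:2](N)=[CH2:4]`. Here the formyl group stands on C6, which now has four single bonds, and C4 is a terminal methylene carbon doubly bonded to C2. Reading one structure against the other, C6-C5 forms and C4-C5 breaks. The bond C6-C2 drops to a single bond, and C4-C2 rises to a double bond. The formyl group thus moves from one end of a three-carbon unit to the other, and the reacting atoms C5, C4, C2 and C6 close a ring of four atoms at the transition state.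

The forecaster reasoned that a formyl carbon bridging C4 and C6 in so small a ring should be costly to reach. It thought that the amino group on C2 would push electron density into the three-carbon unit, so that this unit could carry positive charge. The forecaster pictured the formyl carbon with its carbonyl oxygen taking up negative charge. Such a division of charge was expected to take something off the cost, and the forecaster concluded that the climb would still be a demanding one. On the position of the saddle point, the forecaster judged that the reactant should be the more stable side, since it would keep the hydroxyl and amino groups conjugated with the double bond. The product was thought to lose this conjugation at its quaternary carbon. From that the forecaster inferred that the transition state would lie late and would look like the product. The breaking bond C4-C5 was accordingly expected to be strongly stretched, and the forming bond C6-C5 was expected to be the shorter of the two.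

The geometry of the saddle point comes first. The optimised structure has C6-C5 measuring 1.83 Å at the transition state, against C6-C5 measuring 1.53 Å at the product end of the path. For this new bond, the blind forecast of 2.05 Å for C6-C5 at the transition state came out 0.22 Å too long. The bond that gives up the formyl group starts with C4-C5 measuring 1.51 Å at the reactant end of the path, and the saddle point shows C4-C5 measuring 1.83 Å at the transition state. The forecast of 2.25 Å for C4-C5 came out 0.42 Å too long.

How much bonding these distances stand for is a matter of bond orders; the bond orders are of Wiberg's kind, in the IAO basis and the charges are IAO charges, at B3LYP-D3(BJ)/def2-SVP. The calculation finds a bond order of 0.58 for C6-C5 at the transition state and a bond order of 0.61 for C4-C5. Within the three-carbon unit it assigns a bond order of 1.16 for C4-C2 and a bond order of 1.11 for C6-C2. Counted as progress, C6-C5 has made 61% of its change in bond order, while C4-C5 has made 39% of its change in bond order. In addition, the two forming and breaking bonds have made 50% of their change in bond order on average. As to where the saddle point lies on the path, the blind forecast that the transition state would be late does not hold: the saddle point is central.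

What remains is the height of the climb. For the convention, energies are given in electronic energy at ωB97M-V/def2-TZVP//B3LYP-D3(BJ)/def2-SVP in the gas phase, unless something else is named, and a barrier is counted from the minimum at the reactant end of the path. The two ends of the path are separated by a reaction energy in electronic energy between the minima at the two ends of the path at ωB97M-V/def2-TZVP//B3LYP-D3(BJ)/def2-SVP in the gas phase that comes to -0.1 kcal/mol. Passing through the ring of four atoms takes a barrier in electronic energy above the minimum at the reactant end of the path at ωB97M-V/def2-TZVP//B3LYP-D3(BJ)/def2-SVP in the gas phase that comes to 45.1 kcal/mol. Against this value, the blind forecast of 40.0 kcal/mol for the barrier in electronic energy above the minimum at the reactant end of the path at ωB97M-V/def2-TZVP//B3LYP-D3(BJ)/def2-SVP in the gas phase came out 5.1 kcal/mol too low.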